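What could the forecaster see, and what not? It had the two drawn structures, `N/[CH:7]=[C:5](/O)C[C:3](=O)[OH:1]` and `N[C@@H:7]([OH:1])[C@:5]1(O)C[C:3]1=O`, the list of bonds that change, and the level and medium of the calculation that was to come. It had no length, no energy and no bond order. From the drawing alone anyone can read the following. C3 is the carboxyl carbon and O1 its hydroxyl oxygen. C5 and C7 are the two carbons of the double bond, C5 bearing a hydroxyl group and C7 an amino group. In the product C3-C5 forms and closes a ring of three carbon atoms, C3-O1 breaks, and C7-O1 forms, so the hydroxyl group ends up on the carbon that carries the amine.

How high should such a step lie? The forecaster reasoned that a carbonyl group inside a small ring would be costly to make. It thought that C3-O1 would be a strong bond to give up, and that the oxygen would have to travel while the chain bends. The forecaster argued that the nitrogen on C7 should help by pushing electron density toward C5. It still expected a high barrier and a product lying above the reactant. The forecaster inferred that the transition state should therefore look like the product, and that both bonds to O1 should be stretched to about the same length there.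

What has to be known first is the geometry of the saddle point, where the reacting atoms form a ring of four. Is it a true saddle point? The optimised structure has a single imaginary frequency of 463i cm-1. Where does the departing oxygen stand with respect to its old carbon? The bond starts with C3-O1 measuring 1.34 Å at the reactant end of the path, and the saddle point has C3-O1 measuring 1.69 Å at the transition state. On this distance, the forecast of 1.90 Å for C3-O1 is 0.21 Å longer than the calculated value. And toward its new carbon? The same structure shows C7-O1 measuring 1.94 Å. The forecast of 2.00 Å for C7-O1 is 0.06 Å longer than the calculated value and counts as a hit. The ring bond is the third to ask about, and the calculation finds C3-C5 measuring 1.53 Å.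

How far have the bonds come? Lengths alone do not say, and a convention is needed: charges are IAO charges and bond orders are Wiberg bond orders in the IAO basis, at B3LYP-D3(BJ)/def2-SVP. By that count C3-C5 stands at 86% of its change in bond order at the transition state, while C3-O1 stands at 52% of its change in bond order and C7-O1 stands at 42% of its change in bond order. Over the set, on average the three forming and breaking bonds stand at 60% of their change in bond order. As to where the saddle point lies along the path, the blind forecast that the transition state would be late holds: the transition state is late.

What remains is the height. For the energies, what follows is electronic energy at ωB97M-V/def2-TZVP on geometries from B3LYP-D3(BJ)/def2-SVP in the gas phase wherever nothing else is named, with each barrier counted from the minimum at the reactant end of the path. The two ends of the path are separated by a reaction energy in electronic energy between the minima at the two ends of the path at ωB97M-V/def2-TZVP//B3LYP-D3(BJ)/def2-SVP in the gas phase that comes to 47.1 kcal/mol. Does the choice of functional matter for the climb? One functional yields an 84.5 kcal/mol barrier in electronic energy above the minimum at the reactant end of the path at M06-2X/def2-TZVP//B3LYP-D3(BJ)/def2-SVP in the gas phase. The reference level returns an 82.7 kcal/mol barrier in electronic energy above the minimum at the reactant end of the path at ωB97M-V/def2-TZVP//B3LYP-D3(BJ)/def2-SVP in the gas phase. Against this number, the blind forecast of 45.0 kcal/mol for the barrier in electronic energy above the minimum at the reactant end of the path at ωB97M-V/def2-TZVP//B3LYP-D3(BJ)/def2-SVP in the gas phase lies 37.7 kcal/mol under the calculated value.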